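As drawn, the reaction `[H]/[N:7]=[C:2](\C)C1[CH2:5][CH:4]1[NH2:1]>>[H]/[N:1]=[CH:4]/C1[C:2](C)([NH2:7])[CH2:5]1` has an amino group on one carbon of a cyclopropane ring and an imine carbon on the neighbouring ring carbon. Steps of two public data sets, computed anew, with the same pattern of forming, breaking and order-changing bonds between the same elements make up its class. The three ring carbons of the reactant are C4, C5 and an unlabelled methine carbon. C4 bears one hydrogen and the amino nitrogen N1, and H1 is one of the two hydrogens on N1. C5 is the ring methylene, with two hydrogens as its only substituents. The unlabelled ring carbon bears one hydrogen and the side chain that begins at C2. C2 lies outside the ring, carries a methyl group and is double-bonded to N7, and N7 bears one hydrogen. C2 and C5 are both attached to the unlabelled ring carbon, so they stand one atom apart. Both structures are neutral, and they are isomers.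

In the step, C4-C5 breaks and C5-C2 forms, which moves the methylene carbon C5 from C4 to C2. N1-H1 breaks and N7-H1 forms, which places H1 on N7. C4-N1 rises to a double bond, and C2-N7 drops to a single bond. At the saddle point, N1, H1, N7, C2, C5 and C4 form a ring of six atoms. The new cyclopropane ring of the product `[H]/[N:1]=[CH:4]/C1[CH2:5][C:2]1(C)[NH2:7]` consists of C2, C5 and the unlabelled carbon. C2 now bears the methyl group and an amino group, and C4 is now an imine carbon with one hydrogen, attached to that ring. Counted from the minimum at the reactant end of the path: electronic energies, gas phase, geometries from B3LYP-D3(BJ)/def2-SVP throughout. -0.6 kcal/mol: by so much this step's barrier moves from M06-2X/def2-TZVP, 54.1 kcal/mol, to ωB97M-V/def2-TZVP, 53.5 kcal/mol. Over 42 steps of the class, computed alike, that change has a median of +0.7 kcal/mol; its middle eight tenths run from -0.6 kcal/mol to +1.6 kcal/mol: this step lies at the lower edge of that span. A next step of this class computed alike: its barrier at M06-2X/def2-TZVP plus the class's median, give or take 1.3 kcal/mol, is what to expect at ωB97M-V/def2-TZVP: it held in eight of ten or more of these steps. For this step too the sum came within the allowance: 54.8 kcal/mol, 1.3 kcal/mol from its barrier at ωB97M-V/def2-TZVP; without the median added the miss is 0.6 kcal/mol; this step is itself among the 42 steps counted.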